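`C[N+:2](=[CH2:3])[N-:7]C(=O)c1ccccc1.CO[C:9]#[CH:5]>>CO[C:9]1=[CH:5][N:7](C(=O)c2ccccc2)[N:2](C)[CH2:3]1`

`C[N+:2](=[CH2:3])[N-:7]C(=O)c1ccccc1.C[C:9]#[CH:5]>>C[N:2]1[CH2:3][C:9](C)=[CH:5][N:7]1C(=O)c1ccccc1`

The two reactions shown share their class: either one, taken from left to right as drawn, is a 1,3-dipolar cycloaddition of an azomethine imine to an alkyne.

One change between the two: the group on C9, methoxy in the methoxy member, methyl in the methyl member.

Left-hand side of each member: two separate molecules. One is the azomethine imine, a chain of C3, N2 and N7. C3 is a methylene end double-bonded to N2, N2 carries a methyl group and the positive formal charge, and N7 carries a benzoyl group and the negative formal charge. The other is a terminal alkyne, with C5 as the end carbon, holding its hydrogen, and C9 as the inner carbon, holding the varied group.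

Right-hand side of each member: one molecule, a five-membered ring running C3, N2, N7, C5, C9 and back to C3, with no formal charges left.

Two bonds form, C3-C9 and N7-C5. C3-N2 drops to a single bond. C9-C5, a triple bond on the left, is a double bond on the right. No pair of atoms bonded on the left is unbonded on the right.

Where the group sits: directly on C9, on both sides, so it stands on an atom whose bonds change. In the methoxy member C9 holds the oxygen of the methoxy group, and in the methyl member it holds the carbon of the methyl group. On the right, C9 lies between C3 and C5 in the ring.

In the solvent model no structure is relaxed again: reactants and products stand as optimised in the gas phase; both reaction energies are defined alike: the difference between the separate, relaxed molecules of the two sides, with the left-hand side subtracted; the reaction energies compared are electronic ones, from the single level B3LYP-D3(BJ)/def2-SVP; which member has the lower, that is the more negative, reaction energy is said only for differences above 1.0 kcal/mol.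

The methoxy member has a reaction energy of -68.4 kcal/mol in the gas phase, the methyl member one of -60.2 kcal/mol, so that the methoxy member lies 8.2 kcal/mol lower.

In a conductor-like polarizable continuum model of acetonitrile, -63.8 kcal/mol is computed as the reaction energy of the methoxy member, -55.3 kcal/mol as that of the methyl member; the difference comes to 8.5 kcal/mol, and the lower value belongs to the methoxy member.

The difference, the methyl member's reaction energy less the methoxy member's, is itself a reaction energy: that of a formal exchange, the methyl member's reaction run forwards and the methoxy member's run backwards.

From the gas phase to the conductor-like model of acetonitrile, +4.6 kcal/mol is the shift of the methoxy member's reaction energy and +4.9 kcal/mol that of the methyl member's; with its sign, the difference is +8.2 kcal/mol before and +8.5 kcal/mol after the change, 0.3 kcal/mol apart.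

For this class the count runs over 263 pairs, which draw on 257 reactions: the median shift of a reaction energy is 5.7 kcal/mol in size, the median change of a difference 0.6 kcal/mol; eight in ten differences change by 1.3 kcal/mol or less; of 197 pairs with a lower member in the gas phase, that member is still the lower in the conductor-like model of acetonitrile in 179, the other one in none, and the call is too close in 18; this pair was itself counted for the class.

On a further pair from this class, estimate the difference in the conductor-like model of acetonitrile by the one in the gas phase; eight times out of ten the two lie within 1.3 kcal/mol; the ranking is kept in 179 of 197 ranked pairs; one reaction energy alone shifts by 5.7 kcal/mol in the median, at least double the 0.6 kcal/mol of a difference; the counts compare one setting with the other and give no verdict on the continuum model.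

For this pair the rule is off by 0.3 kcal/mol, a miss within the 1.3 kcal/mol that covers eight pairs in ten; and the methoxy member keeps the lower reaction energy from the gas phase to the conductor-like model of acetonitrile.

How often such an estimate holds was counted on some computed cases of the class; for further cases it may hold less often.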